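`F[C:6]([CH:2]=[CH2:5])=[CH2:7].CN(C)C(=O)[CH:9]=[CH2:4]`

Six carbon atoms, C5, C2, C6, C7, C4 and C9, make up the ring of reacting atoms at the saddle point of this cycloaddition, which is of the exo kind and holds the diene in its s-cis form. The diene `F[C:6]([CH:2]=[CH2:5])=[CH2:7]` bears fluorine on C6, with the methylene ends C5 and C7 at its termini. Its partner is the alkene `CN(C)C(=O)[CH:9]=[CH2:4]`, in which C9 carries the dimethylamide group and C4 is a methylene end. Reading from these structures to the product `CN(C)C(=O)[C@H:9]1[CH2:5][CH:2]=[C:6](F)[CH2:7][CH2:4]1`, two bonds form: C5-C9 is a new bond, and C7-C4 is a new bond. Within the diene, C5-C2 drops to a single bond, C6-C7 drops to a single bond, and C2-C6 rises to a double bond. In the alkene, C9-C4 drops to a single bond. The product is a cyclohexene with fluorine on its double bond and the amide group on the stereocentre C9.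

The saddle point and the minima on both sides were optimised at B3LYP-D3(BJ)/def2-SVP in the gas phase; every other level discussed below is a single point on those geometries. Two questions are open. How high is the barrier at the geometry's own level? And what does each other level make of it?

On conventions, what follows is electronic energy at B3LYP-D3(BJ)/def2-SVP in the gas phase wherever nothing else is named, with each barrier counted from the separated molecules. For the climb to the saddle point the calculation gives a barrier of 10.1 kcal/mol in electronic energy above the separated molecules at B3LYP-D3(BJ)/def2-SVP in the gas phase. Across the whole step it finds a reaction energy in electronic energy between the separate, relaxed molecules of the two sides at B3LYP-D3(BJ)/def2-SVP in the gas phase that comes to -47.0 kcal/mol.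

The next level to consider shares its basis set with the geometry's own. Here the single points yield a barrier of 19.3 kcal/mol in electronic energy above the separated molecules at B3LYP/def2-SVP//B3LYP-D3(BJ)/def2-SVP in the gas phase. Set against the starting value, going from B3LYP-D3(BJ)/def2-SVP to B3LYP/def2-SVP//B3LYP-D3(BJ)/def2-SVP, in electronic energy in the gas phase, raises the barrier, counted from the separated molecules, by 9.2 kcal/mol. The same single points return a reaction energy in electronic energy between the separate, relaxed molecules of the two sides at B3LYP/def2-SVP//B3LYP-D3(BJ)/def2-SVP in the gas phase that comes to -39.3 kcal/mol.

The remaining level is different in name throughout. Its result is a barrier of 16.8 kcal/mol in electronic energy above the separated molecules at ωB97X-D/def2-TZVP//B3LYP-D3(BJ)/def2-SVP in the gas phase, accompanied by a reaction energy in electronic energy between the separate, relaxed molecules of the two sides at ωB97X-D/def2-TZVP//B3LYP-D3(BJ)/def2-SVP in the gas phase that comes to -48.3 kcal/mol. As for the difference, going from B3LYP-D3(BJ)/def2-SVP to ωB97X-D/def2-TZVP//B3LYP-D3(BJ)/def2-SVP, in electronic energy in the gas phase, raises the barrier, counted from the separated molecules, by 6.7 kcal/mol.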